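`CCC[N-:3]/[N+:7](C)=[N:1]/C.FC(F)(F)[C:9]#[CH:6]`

Which bonds have to change in this reaction, and how high is its barrier?

The bonds to be made are N1-C9 and N3-C6, as you can read from `CCC[N-:3]/[N+:7](C)=[N:1]/C.FC(F)(F)[C:9]#[CH:6]>>CCC[N:3]1[N:7](C)[N:1](C)[C:9](C(F)(F)F)=[CH:6]1`. No bond breaks. N1-N7 drops to a single bond, and C9-C6 drops to a double bond. Let us walk through the drawing atom by atom.

One molecule, `CCC[N-:3]/[N+:7](C)=[N:1]/C`, is a chain of three nitrogens. N3 carries the propyl group and a formal negative charge. N7, the middle atom, carries a methyl group and a formal positive charge. N1 carries the second methyl group and is joined to N7 by the double bond. The other molecule, `[CH:6]#[C:9]C(F)(F)F`, is an alkyne: C9 carries the trifluoromethyl group, and C6 carries the hydrogen.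

Now pair the ends. N1 and N3 are the two ends of the chain, and C9 and C6 are the two ends of the triple bond, so each end of the chain finds one alkyne carbon. The labels say which goes where: the methyl-bearing N1 joins C9, the carbon with the trifluoromethyl group, and the propyl-bearing N3 joins C6, the carbon with the hydrogen. Both new bonds form in the same step.

Then look at the drawn product, `CCC[N:3]1[CH:6]=[C:9](C(F)(F)F)[N:1](C)[N:7]1C`. It is a ring of five atoms, with N3, N7, N1, C9 and C6 in that order around it. C9 and C6 share a double bond. Each of the three nitrogens has three single bonds, and the formal charges of the chain are gone.

So the drawing tells us what has to happen. How high is the step?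

Energies are electronic, at B3LYP-D3(BJ)/def2-SVP; the barrier is counted from the complex of the two partners; each number in a solvent rests on single points at the gas-phase geometries and is set against the gas phase; 0.5 kcal/mol or less counts as about the same. For this step the calculation finds a barrier of 12.2 kcal/mol in the gas phase. One saddle point lies between the complex and the product, and at it the reacting atoms form a ring of five atoms. With the conductor-like model, acetonitrile raises the barrier by 0.7 kcal/mol; toluene raises it by 0.4 kcal/mol: the second counts as about the same as in the gas phase. The trifluoromethyl group stands on C9 at every point of the step. With SMD, acetonitrile raises the barrier by 0.5 kcal/mol; toluene lowers it by 0.1 kcal/mol: both count as about the same as in the gas phase. The propyl group stands on N3 and the two methyl groups on N7 and N1 at every point of the step. For each solvent the two continuum models, the conductor-like one and SMD, give barriers within 0.5 kcal/mol of each other. By charge is meant the IAO charge. The labelled atoms are the three chain nitrogens N3, N7 and N1 and the two alkyne carbons C9 and C6: at them N1-C9 and N3-C6 form, N1-N7 drops to a single bond and C9-C6 drops to a double bond. At the transition state the labelled atoms bear 0.17 e less charge, signs aside, than at the reactant end of the path. Take 100 steps computed alike whose labelled atoms bear over 0.10 e less charge, signs aside, at the transition state: acetonitrile in the conductor-like model lowers the barrier in 31 of them, leaves it about the same in 35 and raises it in 34; this step is among the 34 with the higher barrier; in SMD acetonitrile leaves this step's barrier about the same.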